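The reaction as drawn is `C[C@@H:8]1[C:1](=O)[O:7][CH2:4]1>>C[CH:8]=[C:1]=O.[O:7]=[CH2:4]`, with a methyl group and one hydrogen on C8 and a carbonyl oxygen on C1. A carbon-carbon bond breaks, a carbon-oxygen bond breaks, a carbon-carbon single bond becomes a double bond and a carbon-oxygen single bond becomes a double bond: this pattern the step shares with the other members of its class, steps that start from one molecule, all from two public data sets, all recomputed alike. Membership goes by the changing bonds and by which of them share an atom, not by what else the molecule bears; the largest member has 9 non-hydrogen atoms. The reactant `C[C@H:8]1[CH2:4][O:7][C:1]1=O` is a beta-lactone, a four-membered ring that runs C1, O7, C4, C8 and back to C1. C1 is the carbonyl carbon of the ester group, and O7 is the ring oxygen of that group. C4 is a methylene carbon, bearing two hydrogens. C8 is the one stereocentre of the molecule. Each atom of this ring is a reacting atom, and each of its bonds changes. The pair C8-C4 and O7-C1, which face each other across the ring, break in the same step, and the ring opens into two molecules. C8-C1 rises to a double bond, which gives methylketene `C[CH:8]=[C:1]=O`: C1 now bears two double bonds, one to C8 and one to its carbonyl oxygen, and the stereocentre at C8 is gone. C4-O7 rises to a double bond, which gives formaldehyde `[CH2:4]=[O:7]`, with O7 now a carbonyl oxygen on C4. On geometries from B3LYP-D3(BJ)/def2-SVP throughout: electronic energies in the gas phase, with barriers from the minimum at the reactant end of the path. 56.5 kcal/mol at B3LYP-D3(BJ)/def2-SVP, 60.7 kcal/mol at ωB97M-V/def2-TZVP: this step's barrier moves by +4.2 kcal/mol between the two. Among the 99 steps of its class computed alike the median move is +3.8 kcal/mol; between +1.7 kcal/mol and +5.4 kcal/mol lie eight of ten: this step lies inside that span. What carries over to a next step computed alike is the barrier at B3LYP-D3(BJ)/def2-SVP plus the class's median, with an allowance of 2.1 kcal/mol, as an estimate of the barrier at ωB97M-V/def2-TZVP: of the steps counted, eight of ten or more bear that out. If nothing is added, this step's barrier at B3LYP-D3(BJ)/def2-SVP is 4.2 kcal/mol off the one at ωB97M-V/def2-TZVP; with the median added the sum reads 60.3 kcal/mol and misses by 0.4 kcal/mol: within the allowance. This step belongs to the 99 steps counted.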